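On the left side of `[H]/[N:1]=[N:5]/[O:3][CH2:2]O>>[H]/[N:1]=[N+:5](/[O-:3])[CH2:2]O`, the reacting carbon C2 is a methylene group bearing a hydroxyl group; it is tied through O3 to N5, which is double-bonded to N1, and N1 bears a hydrogen. Sorted by what happens to the bonds, this step stands with steps that start from one molecule, from two public data sets, recomputed at one level, in which likewise a carbon-nitrogen bond forms and a carbon-oxygen bond breaks. For the class it counts which bonds change and which of them share an atom, nothing else in the molecule; no member has more than 10 non-hydrogen atoms. The reactant is a neutral open chain of five heavy atoms, with the unlabelled hydroxyl oxygen at one end and N1 at the other, and none of its atoms bears a formal charge. O3 stands between the nitrogen pair and the carbon, with a single bond to each side. N5 has two neighbours here, N1 and O3, and C2 has two heavy neighbours, O3 and the hydroxyl oxygen. In the step the C2-O3 bond breaks and the C2-N5 bond forms, with C2 as the atom that changes partners, from O3 to N5. At the saddle point C2, O3 and N5 make up a three-membered ring, and N1 lies outside it. The product has the new C2-N5 bond; N5 now bears three neighbours and a positive formal charge, and O3, with N5 as its one remaining neighbour, bears a negative formal charge. One level throughout, B3LYP-D3(BJ)/def2-SVP, geometries and harmonic frequencies included; 298.15 K, an ideal gas at 1 atm; in this class one molecule passes through the saddle point; each barrier is taken from the minimum at the reactant end of the path. A free energy of activation holds more than the electronic barrier: the changes in zero-point energy and thermal enthalpy, and the entropy change times minus the temperature. This step's barrier is 61.7 kcal/mol in electronic energy and 59.1 kcal/mol in free energy: a correction of -2.6 kcal/mol. By itself the entropy term is -0.6 kcal/mol: on one molecule's way to the saddle point, translation and nearly all rotation stay as they were. 111 steps of the class are counted: their median correction is -1.6 kcal/mol, and four of five run from -2.4 kcal/mol to -0.5 kcal/mol; this step's correction lies under that range. To estimate a further step of this class, take 1.6 kcal/mol off its electronic barrier and expect to be within 1.1 kcal/mol, as for at least four in five counted steps. On this step the rule predicts 60.1 kcal/mol, the calculation finds 59.1 kcal/mol, 1.0 kcal/mol away, inside the margin; the margin is the greater distance from the median to an end of the range, so a step past the end nearer the median may still fall inside it.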